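Start at the reactant end of the path, with the ether as drawn, `C/[CH:1]=[CH:12]/[CH2:10][O:6][c:7]1[cH:3][cH:9][c:11](C(F)(F)C(F)(F)F)[cH:8][cH:4]1`. O6 joins two parts of the molecule. On one side it carries a four-carbon chain: C10 is the methylene on the oxygen, C12 and C1 share the double bond, and C1 bears the methyl group. On the other side O6 stands on C7 of a benzene ring. C3 and C4 are the ring carbons next to C7, C9 and C8 stand beside them, and C11, opposite C7, carries the pentafluoroethyl group.

The product end of the path is `C=C[C@H](C)[C@H]1C=C(C(F)(F)C(F)(F)F)C=CC1=O`. The step drawn here, read from left to right, is a Claisen-type [3,3]-sigmatropic rearrangement of an allyl vinyl or allyl aryl ether, sulfide or amine.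

Put the two drawings side by side and the chain has moved from the oxygen to the ring. C3-C1 forms, a new carbon-carbon bond from the ring to the methyl-bearing end of the chain. O6-C10 breaks, so the chain is lost from the oxygen. C7-O6 rises to a double bond, which makes the oxygen a ketone. C10-C12 rises to a double bond and C12-C1 drops to a single bond, which leaves a vinyl group on C1, beside its methyl group. In the ring, C3-C7 and C3-C9 each drop to a single bond, and C9-C11 and C8-C4 each rise to a double bond. C3 keeps its hydrogen and now has four single bonds. The ring of the product still has six members, and it now has a ketone and two double bonds. C1 and C3 are both stereocentres as drawn.

Three things are open. Where along the path does the transition state lie? How high is it? Do C3-C1 and O6-C10 change together, or one after the other?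

The bond orders are of Wiberg's kind, in the IAO basis. Barriers are counted from the minimum at the reactant end of the path; unless something else is named they are given in electronic energy, in the gas phase, at B3LYP-D3(BJ)/def2-SVP. The two things to watch in the molecule are the gap between C3 and C1 and the bond from O6 to C10. 4% into the stretch of the path in which the bonds change, the electronic energy at B3LYP-D3(BJ)/def2-SVP in the gas phase stands at 12.4 kcal/mol above the minimum at the reactant end of the path; C3-C1 is 2.66 Å long (bond order 0.04), O6-C10 is 1.53 Å long (0.85).

Next look at the top of the path, the transition state itself. The calculation finds a chair there: six of the ten labelled atoms form a ring, and a bond that changes lies outside it. Where does this structure stand? The transition state comes at 57% of the stretch of the path in which the bonds change, and judged by how far the bond changes have come, the transition state is central.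

How high is it? The molecule has to clear a 33.5 kcal/mol barrier in electronic energy above the minimum at the reactant end of the path at B3LYP-D3(BJ)/def2-SVP in the gas phase. Beside that stands a 39.8 kcal/mol barrier in electronic energy above the minimum at the reactant end of the path at ωB97M-V/def2-TZVP//B3LYP-D3(BJ)/def2-SVP in the gas phase.

Now the order of the two bonds we are watching. Along the path C3-C1 lags behind O6-C10. O6-C10 is half changed at 36% of the stretch of the path in which the bonds change, and C3-C1 is half changed at 65% of that stretch.

Is there a resting place on the way? The path runs in one stage.

Now look again at the same two bonds, on the other side of the top. 98% into the stretch of the path in which the bonds change, the electronic energy at B3LYP-D3(BJ)/def2-SVP in the gas phase stands at 22.3 kcal/mol above the minimum at the reactant end of the path; C3-C1 is 1.68 Å long (bond order 0.83), O6-C10 is 2.57 Å long (0.03). At 98% of that stretch the path is not yet at its end: the energy there lies 5.5 kcal/mol above the minimum at the product end of the path. The calculation gives the step a reaction energy of 16.8 kcal/mol in electronic energy between the minima at the two ends of the path at B3LYP-D3(BJ)/def2-SVP in the gas phase.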